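Here is the step: `O[C@]12CCC[C@H](C1)C[C:4](=[O:5])C2.[FeH2:7]<-1<-2(<-[P](C)(CC[NH:8]1CC[P:2]2(C)C)C)<-[C-]#[O+]>>[FeH+:7]<-1<-2(<-[C-]#[O+])<-[P](CC[NH:8]2CC[P:2]1(C)C)(C)C.O[C@]12CCC[C@H](C1)C[C@@H:4]([O-:5])C2`

Start at the hydroxyl on a bridgehead carbon of the cage, walk round the ring to the ketone carbon C4 and its oxygen O5, then cross to the iron, Fe7, which holds two hydrides, H7a and H7b. In the starting complex Fe7 bears carbon monoxide and an amine pincer with two dimethylphosphino arms. At the start the two molecules make up a single complex. The step is the shift of a hydride from a pincer complex of iron to a carbonyl group, as far as the ion pair. As drawn, C4-H7a forms while Fe7-H7a breaks. The origin of the coordinates and energies is a neural network potential, OrbMol v2. Keep an eye on H8, the hydrogen on N8, and on O5 as you read on.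

The forecaster had the drawing, the kind of step, the method and a note on the starting form, and no number. The forecaster began at the metal, where the two hydrides sat opposite each other and each weakened the other's bond to iron, leaving H7a unusually hydridic in spite of the withdrawing carbon monoxide. It judged that the phosphine arms added electron richness and that their methyl groups left the approach to the metal open. It reasoned that the ketone was a plain dialkyl carbonyl, only a moderate acceptor, yet with reasonably accessible faces. The forecaster took H8 to hydrogen-bond to O5 as charge built there, with only the hydride moving in an outer-sphere transfer, and the hydroxyl across the cage perhaps helping if it could reach. The forecaster reasoned that charge separation in the gas phase normally cost a lot, but that a tight ion pair, with the cationic iron open opposite H7b, pointed to a modest barrier and a mildly uphill end. It then expected a saddle somewhat late and roughly central, with the iron-hydride bond stretched and the new bond to carbon still long.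

The calculation then gave its own account. OrbMol v2 imitates ωB97M-V/def2-TZVPD, and a small network taught at this level on similar steps corrected its electronic energies. All three points were computed with paired spins, as a singlet. The scale is gas-phase electronic energy, from the starting minimum. The first minimum faces a climb of 13.1 kcal/mol to the saddle point. Only one starting arrangement and conformer of the partners was followed. The guess for the barrier, 12.0 kcal/mol, ended up 1.1 kcal/mol too low. The second minimum sits 9.7 kcal/mol above the first, which leaves a return barrier of 3.4 kcal/mol. For the end minus the start the forecast was 4.0 kcal/mol, 5.7 kcal/mol too low. Electronic energies include no zero-point energy, while a hydrogen moves in this step. C4-H7a stands at 1.62 Å in the transition state; for C4-H7a in the transition state the guess was 1.60 Å, 0.02 Å too short. At the transition state Fe7-H7a comes to 1.66 Å; for Fe7-H7a at the saddle the guess was 1.72 Å, 0.06 Å too long. N8-H8 is 1.03 Å in the transition structure, and at the saddle point O5···H8 stands at 1.73 Å. O5-C4 is 1.26 Å at the saddle. At the saddle point Fe7-H7b is 1.54 Å. Fe7-N8 is 2.06 Å at the saddle point, and Fe7-P2 measures 2.18 Å at the transition state. The step ends at an ion pair, in which O5 is held by H8 on N8. At the end H7a still bridges to Fe7, though the drawing shows no bond. No bond lengths are given for the start and the end, as too few were checked.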